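Start with the ring of five atoms in which the bonds change, and read it off the drawing: `Fc1ccccc1[C:7]#[N+:1][O-:9].C[C:6]#[CH:5]>>C[c:6]1[o:9][n:1][c:7](-c2ccccc2F)[cH:5]1`. C7, N1 and O9 come from the first reactant, C5 and C6 from the second. C7-C5 forms and O9-C6 forms, and these two new bonds close the ring. The fluorinated benzene ring stays on C7, the methyl group stays on C6, and C5 keeps its hydrogen. The step drawn here, read from left to right, is a 1,3-dipolar cycloaddition of a nitrile oxide to an alkyne.

Nothing in the drawing says how high the path runs between its two ends. A sceptic also asks what the word barrier refers to. Which energy is meant? Counted from which starting point? With which method, and in which medium? One saddle point can carry several correct numbers, and each of these questions has to be pinned down.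

To fix the terms, the level is ωB97M-V/def2-TZVP//B3LYP-D3(BJ)/def2-SVP in the gas phase, the energies are given in electronic energy and a barrier is counted from the separated molecules, unless something else is named. For this step the calculation finds a barrier that comes to 14.8 kcal/mol above the separated molecules, in electronic energy at ωB97M-V/def2-TZVP//B3LYP-D3(BJ)/def2-SVP in the gas phase.

What happens when the count begins at the complex of the two partners? The step then faces a barrier that comes to 19.1 kcal/mol above the complex of the two partners, in electronic energy at ωB97M-V/def2-TZVP//B3LYP-D3(BJ)/def2-SVP in the gas phase. How far apart do the two zeros lie at the level of the geometries? Counted from the complex of the two partners the barrier in electronic energy at B3LYP-D3(BJ)/def2-SVP in the gas phase is 5.8 kcal/mol higher than counted from the separated molecules. One caution: in a basis of this size each partner borrows the other's basis functions once the two are close, which lowers the complex and the transition state by a few kcal/mol against the separated molecules (basis-set superposition).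

Now the method. What moves when the structures stay as they are? The barrier in electronic energy above the separated molecules in the gas phase, always with the saddle point and the minima on both sides as optimised at B3LYP-D3(BJ)/def2-SVP, comes to 10.9 kcal/mol at B3LYP-D3(BJ)/def2-SVP, 8.8 kcal/mol at B3LYP-D3(BJ)/6-31G(d), 13.0 kcal/mol at B3LYP-D3(BJ)/def2-TZVP, 17.7 kcal/mol at M06-2X/def2-TZVP and 14.8 kcal/mol at ωB97M-V/def2-TZVP.

Each departure from the level of the geometries has a size of its own. Going from B3LYP-D3(BJ)/def2-SVP to B3LYP-D3(BJ)/6-31G(d)//B3LYP-D3(BJ)/def2-SVP, in electronic energy in the gas phase, lowers the barrier, counted from the separated molecules, by 2.1 kcal/mol. In the same way, going from B3LYP-D3(BJ)/def2-SVP to B3LYP-D3(BJ)/def2-TZVP//B3LYP-D3(BJ)/def2-SVP, in electronic energy in the gas phase, raises the barrier, counted from the separated molecules, by 2.1 kcal/mol, and going from B3LYP-D3(BJ)/def2-SVP to M06-2X/def2-TZVP//B3LYP-D3(BJ)/def2-SVP, in electronic energy in the gas phase, raises the barrier, counted from the separated molecules, by 6.8 kcal/mol.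

What does a continuum around the molecules do to the count? At B3LYP-D3(BJ)/def2-SVP, in electronic energy, a conductor-like polarizable continuum model of acetonitrile in place of the gas phase raises the barrier, counted from the separated molecules, by 1.8 kcal/mol. Beside that, at B3LYP-D3(BJ)/def2-SVP, in electronic energy, the SMD (solvation model based on density) continuum model of acetonitrile in place of the gas phase raises the barrier, counted from the separated molecules, by 1.6 kcal/mol, and at B3LYP-D3(BJ)/def2-SVP, in electronic energy, the SMD (solvation model based on density) continuum model of toluene in place of the gas phase raises the barrier, counted from the separated molecules, by 1.4 kcal/mol.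

One question remains: where does the step lead? The path ends with a -79.2 kcal/mol reaction energy between the minima at the two ends of the path, in electronic energy at ωB97M-V/def2-TZVP//B3LYP-D3(BJ)/def2-SVP in the gas phase. The calculation also has a -73.3 kcal/mol reaction energy between the minima at the two ends of the path, in electronic energy at B3LYP-D3(BJ)/def2-SVP in the gas phase.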